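The cyclopropyl member: `C[N+:4](C)([O-:1])[CH2:6]/[CH:9]=[CH:3]/C1CC1>>C[N:4](C)[O:1][C@@H:3](C1CC1)[CH:9]=[CH2:6]`. The 3-pyridyl member: `C[N+:4](C)([O-:1])[CH2:6]/[CH:9]=[CH:3]/c1cccnc1>>C[N:4](C)[O:1][C@H:3](c1cccnc1)[CH:9]=[CH2:6]`. The pair shown is made of two reactions of a single class: each time, from left to right as drawn, a [2,3]-Meisenheimer rearrangement of an allylic amine oxide.

The single change between the two structures is the group on C3: a cyclopropyl group in the cyclopropyl member, a 3-pyridyl group in the 3-pyridyl member. Note for later: the cyclopropyl group is a three-membered carbon ring, and the 3-pyridyl group is a six-membered ring whose nitrogen stands two bonds from the carbon of attachment. On the left-hand side of each reaction stands the amine oxide: N4 has a formal positive charge and carries two methyl groups, O1 with a formal negative charge, and the chain through C6, with the double bond between C9 and C3. On the right-hand side stands a molecule with no formal charges: O1 links N4 to C3, and C3 also carries the varied group, a hydrogen and C9, with C6 now a terminal methylene. For both members, C3-O1 is the new bond on the right-hand side and C6-N4 is lost. C9-C6 rises to a double bond, and C3-C9 drops to a single bond. The varied group sits directly on C3 on each side, on an atom whose bonds change.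

What is compared throughout is the electronic reaction energy in the gas phase; right-hand side less left-hand side, taken between the reactant and the product, each at its lowest located minimum: that is either member's reaction energy; which member has the lower, that is the more negative, reaction energy is said only for differences above 1.0 kcal/mol; the same structures, those optimised at B3LYP-D3(BJ)/def2-SVP, are used at both levels. At B3LYP/def2-SVP the cyclopropyl member shows a reaction energy of -15.5 kcal/mol, the 3-pyridyl member one of -13.9 kcal/mol; the two differ by 1.6 kcal/mol, with the cyclopropyl member the lower. At B3LYP-D3(BJ)/def2-SVP, -14.2 kcal/mol is computed as the reaction energy of the cyclopropyl member, -13.6 kcal/mol as that of the 3-pyridyl member; the two differ by 0.6 kcal/mol: too close to call. On paper, the 3-pyridyl member's reaction forwards and the cyclopropyl member's backwards add up to an exchange, whose energy is the 3-pyridyl member's reaction energy less the cyclopropyl member's. Putting B3LYP-D3(BJ)/def2-SVP in place of B3LYP/def2-SVP shifts the cyclopropyl member's reaction energy by +1.3 kcal/mol and the 3-pyridyl member's by +0.3 kcal/mol; with its sign, the difference is +1.6 kcal/mol before and +0.6 kcal/mol after the change, 1.0 kcal/mol apart. For this class the count runs over 128 pairs, which draw on 81 reactions: this change of level shifts a reaction energy by 2.2 kcal/mol and the difference within a pair by 0.6 kcal/mol, median sizes; in eight pairs out of ten the difference changes by at most 1.2 kcal/mol; a lower member is named at B3LYP/def2-SVP in 86 pairs; at B3LYP-D3(BJ)/def2-SVP that member stays lower in 72, gives way in none, and the call is too close in 14; this pair is one of the pairs counted for the class. For one more pair from the class, the difference at B3LYP/def2-SVP serves as the estimate at B3LYP-D3(BJ)/def2-SVP, to within 1.2 kcal/mol eight times out of ten; in 72 of the 86 ranked pairs the lower member stays the same; a difference changes by 0.6 kcal/mol in the median, a reaction energy on its own shifts by 2.2 kcal/mol: at least twice as much; the counts compare one setting with the other and give no verdict on either level. For this pair the rule is off by 1.0 kcal/mol, a miss within the 1.2 kcal/mol that covers eight pairs in ten; the cyclopropyl member lies lower at B3LYP/def2-SVP, while at B3LYP-D3(BJ)/def2-SVP no lower member can be named.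

How often such an estimate holds was counted on some computed cases of the class; for further cases it may hold less often.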